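A: The forecaster's first thought on seeing `COC(=O)c1ccc([SiH2:6][C:7](C)=[O:3])cc1>>COC(=O)c1ccc([SiH2:6][O:3][C:7]C)cc1` was that the strong affinity of silicon for oxygen should drive Si6 onto O3.

B: Read the drawing for me before we go on.

A: As drawn, from left to right, this step is a 1,2-shift of silicon from carbon to oxygen in an acylsilane. Si6 carries two hydrogens and the aryl ring with its para ester group. In the reactant C7 bears the methyl group and Si6 and has a double bond to O3. In the product C7 bears the methyl group and O3 alone.

B: What did the forecaster picture between those two ends?

A: It pictured Si6 bridging C7 and O3 at once. It expected silicon to tolerate that hypercoordinate environment because of its large size and low-lying empty orbitals.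

B: And the product?

A: The forecaster reasoned that the carbene would have only one oxygen lone pair and a methyl group to stabilise it. It concluded that the step would climb to a high-energy species.

B: Where would that place the saddle point?

A: The forecaster expected a late transition state that would resemble the product. Si6-C7 should be stretched beyond a normal single bond, and Si6-O3 should be largely formed and only slightly longer than in the product.

B: And the height of the barrier?

A: The forecaster judged that from other silicon shifts that create carbenes.

B: Then on to the calculation. What happens to the bond that breaks?

A: For that bond the calculation has Si6-C7 at 1.95 Å at the reactant end of the path and Si6-C7 at 2.11 Å at the transition state. The forecast of 2.25 Å for Si6-C7 was 0.14 Å too long, which counts as a hit.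

B: And the bond that forms?

A: The optimised structures carry Si6-O3 at 1.74 Å at the product end of the path and Si6-O3 at 1.81 Å at the transition state. The forecast of 1.92 Å for Si6-O3 was 0.11 Å too long, which counts as a hit.

B: Lengths are one measure. What about the bond orders?

A: The bond orders are of Wiberg's kind, in the IAO basis and the charges are IAO charges, at B3LYP-D3(BJ)/def2-SVP. The three bonds carry a bond order of 0.49 for Si6-O3 at the transition state, a bond order of 0.40 for Si6-C7 and a bond order of 1.56 for C7-O3.

B: What do the atoms show?

A: The silicon atom has Si6 with a charge of 0.69 e at the reactant end of the path and Si6 with a charge of 0.94 e at the transition state. The carbon has C7 with a charge of 0.15 e at the reactant end of the path and C7 with a charge of 0.05 e at the transition state. The oxygen has O3 with a charge of -0.37 e at the reactant end of the path and O3 with a charge of -0.46 e at the transition state.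

B: Is there any intermediate stop on the way?

A: Along the path the bonds change in one stage.

B: How far have the bonds come at the saddle point?

A: Si6-O3 stands at 70% of its change in bond order at the transition state. Si6-C7 stands at 58% of its change in bond order. On average the two forming and breaking bonds stand at 64% of their change in bond order, and the computed structure has a synchronicity of 0.90 at the transition state. The blind forecast that the transition state would be late holds: the saddle point is late.

B: That leaves the energies. What is the footing for them?

A: What follows is electronic energy at ωB97M-V/def2-TZVP on geometries from B3LYP-D3(BJ)/def2-SVP in the gas phase wherever nothing else is named, with each barrier counted from the minimum at the reactant end of the path.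

B: Where does the far end of the path lie?

A: The step comes out with a 26.0 kcal/mol reaction energy in electronic energy between the minima at the two ends of the path at ωB97M-V/def2-TZVP//B3LYP-D3(BJ)/def2-SVP in the gas phase.

B: And the climb to the saddle point?

A: The calculation gives a barrier of 27.1 kcal/mol in electronic energy above the minimum at the reactant end of the path at ωB97M-V/def2-TZVP//B3LYP-D3(BJ)/def2-SVP in the gas phase. The blind forecast of 30.0 kcal/mol for the barrier in electronic energy above the minimum at the reactant end of the path at ωB97M-V/def2-TZVP//B3LYP-D3(BJ)/def2-SVP in the gas phase was 2.9 kcal/mol too high.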